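Two new bonds have to be made in `C/[N+:6]([O-:8])=[CH:4]/C1CC1.NC(=O)[CH:2]=[CH2:7]>>C[N:6]1[O:8][C@H:2](C(N)=O)[CH2:7][C@H:4]1C1CC1`, C4-C7 and O8-C2, and what gives way is the double bond in each reactant: C4-N6 drops to a single bond and C7-C2 drops to a single bond. As drawn, from left to right, this step is a 1,3-dipolar cycloaddition of a nitrone to an alkene. On the left stand two molecules. The nitrone `C/[N+:6]([O-:8])=[CH:4]/C1CC1` carries a formal positive charge on N6 and a formal negative charge on O8; N6 also bears a methyl group and is double-bonded to C4, a carbon with one hydrogen and a cyclopropyl group. The alkene `NC(=O)[CH:2]=[CH2:7]` has a terminal methylene carbon, C7, double-bonded to C2, and C2 bears one hydrogen and a carbamoyl group. On the right stands one molecule, `C[N:6]1[O:8][C@H:2](C(N)=O)[CH2:7][C@H:4]1C1CC1`, with a five-membered ring of N6, O8, C2, C7 and C4. There the carbamoyl group stands on the carbon bonded to O8, the cyclopropyl group on the carbon bonded to N6, and the methylene carbon C7 between the two. The product bears no formal charges. C2 and C4 are stereocentres in it, each drawn with a defined configuration. Reaction energies are differences between the separate, relaxed molecules of the two sides; only the level of the energy changes: the geometries are those of B3LYP-D3(BJ)/def2-SVP; the comparison is of electronic energies in the gas phase. This step's reaction energy reads -32.1 kcal/mol at B3LYP-D3(BJ)/def2-SVP and -22.9 kcal/mol at B3LYP-D3(BJ)/def2-TZVP; that is a shift of +9.2 kcal/mol. Within the class, over 482 counted steps, the median shift is +7.3 kcal/mol, with eight of ten between +6.2 kcal/mol and +8.4 kcal/mol; this step is among those counted and lies over that span. As to a further step of the class, the estimate of the reaction energy at B3LYP-D3(BJ)/def2-TZVP is the value at B3LYP-D3(BJ)/def2-SVP plus 7.3 kcal/mol, allowing 1.1 kcal/mol (how far the span above reaches from its median); such a margin covers the move from one level to the other and says nothing of the error left at the second. On this step: -32.1 kcal/mol plus 7.3 kcal/mol gives -24.8 kcal/mol, against -22.9 kcal/mol at B3LYP-D3(BJ)/def2-TZVP, 1.9 kcal/mol away, outside the margin. For steps of this kind the more reliable ωB97M-V/def2-TZVP puts the reaction energy about 12 kcal/mol lower than B3LYP-D3(BJ)/def2-TZVP does, which would make it about -35 kcal/mol for this step.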